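Which bonds have to be made and broken in the step `FC(F)(F)[C:5]#[N+:3][O-:4].c1coc([C:1]#[N:9])n1>>FC(F)(F)[c:5]1[n:3][o:4][c:1](-c2ncco2)[n:9]1`, and what barrier does the calculation give for it?

The step drawn here, read from left to right, is a 1,3-dipolar cycloaddition of a nitrile oxide to a nitrile.

The bonds to be made are C5-N9 and O4-C1. No bond has to be broken outright; what has to be given up is the triple bond at C5-N3 and the triple bond at N9-C1, both drawn as triple bonds in the reactants and neither drawn as one in the product.

The nitrile oxide is a chain of three heavy atoms: C5, N3 and O4. C5 is joined to N3 by the triple bond, N3 bears a formal positive charge, and O4, the end of the chain, is singly bonded to N3 and bears a formal negative charge. C5 has one substituent, a trifluoromethyl group.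

The nitrile is a cyano group, C1 triply bonded to N9, attached through C1 to an oxazole. That oxazole is a five-membered ring with one oxygen and one nitrogen, and C1 sits on the ring carbon between those two heteroatoms. None of the ring's own atoms carries a label, and none of its bonds stands among those that change.

The two reactants therefore join end to end: the carbon end of the chain, C5, goes to the nitrogen end of the cyano group, N9, and the oxygen end, O4, goes to the carbon end, C1.

What is new in the product is a five-membered oxadiazole ring, closed through C5-N9 and O4-C1. C5 keeps its trifluoromethyl group, C1 now bears the oxazole as its substituent, and the formal charges on N3 and O4 are gone.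

Barriers from the separated molecules, in electronic energy, in the gas phase, on geometries optimised at B3LYP-D3(BJ)/def2-SVP.

From M06-2X/def2-TZVP to ωB97M-V/def2-TZVP this step's barrier goes from 17.1 kcal/mol to 14.7 kcal/mol: by -2.4 kcal/mol.

Eight of ten of the 32 steps of its class computed alike show a move between -3.2 kcal/mol and -2.4 kcal/mol, with a median of -2.9 kcal/mol: this step lies at the upper edge of that span.

For a next step of this class computed alike: add the class's median to the barrier at M06-2X/def2-TZVP and allow for 0.5 kcal/mol: in eight of ten or more of these steps the sum lay that near the barrier at ωB97M-V/def2-TZVP.

For this step too the sum came within the allowance: 14.2 kcal/mol, 0.5 kcal/mol from its barrier at ωB97M-V/def2-TZVP; with nothing added the two barriers lie 2.4 kcal/mol apart; this step is itself among the 32 steps counted.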